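`[N-:8]=[N+:6]=[O:4].C/[CH:1]=[CH:5]/OC(F)(F)F`

Five atoms make up the ring in which the bonds change: O4, N6 and N8 from nitrous oxide, C1 and C5 from the alkene. I want the step on the page: `[N-:8]=[N+:6]=[O:4].C/[CH:1]=[CH:5]/OC(F)(F)F>>C[C@@H:1]1[N:8]=[N:6][O:4][C@H:5]1OC(F)(F)F`. As drawn, from left to right, this step is a 1,3-dipolar cycloaddition of nitrous oxide to an alkene.

Read the two partners in turn. In `[N-:8]=[N+:6]=[O:4]` the atoms form a chain from N8 through N6 to O4, with the negative formal charge on N8 and the positive one on N6. In `C/[CH:1]=[CH:5]/OC(F)(F)F` the double bond joins C1 and C5. C1 carries a methyl group, and C5 carries an oxygen that bears the trifluoromethyl group.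

The drawing asks for two new bonds: O4-C5 forms and N8-C1 forms. That ties the two ends of the chain to the two alkene carbons. In the same step C5-C1 drops to a single bond and O4-N6 drops to a single bond. The drawn product `C[C@@H:1]1[N:8]=[N:6][O:4][C@H:5]1OC(F)(F)F` has a five-membered ring. In that ring N8 and N6 are joined by a double bond, and the methyl group stands on C1.

What I need from the calculation is how the step runs: where the top of the path lies and how the two new bonds share the work. For the numbers, the level is B3LYP-D3(BJ)/def2-SVP in the gas phase, the energies are given in electronic energy and a barrier is counted from the complex of the two partners, unless something else is named. The bond orders are of Wiberg's kind, in the IAO basis.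

The pairs to watch are O4 with C5 and N8 with C1. At 2% of the stretch of the path in which the bonds change, the electronic energy at B3LYP-D3(BJ)/def2-SVP in the gas phase is 15.2 kcal/mol above the complex of the two partners, with O4-C5 at 2.46 Å (bond order 0.05), N8-C1 at 2.42 Å (0.06).

Where does the transition state lie? The transition state comes at 42% of the stretch of the path in which the bonds change. How high is it? The calculation finds a barrier of 29.2 kcal/mol above the complex of the two partners, in electronic energy at B3LYP-D3(BJ)/def2-SVP in the gas phase. Rescoring that geometry gives a barrier of 33.3 kcal/mol above the complex of the two partners, in electronic energy at ωB97M-V/def2-TZVP//B3LYP-D3(BJ)/def2-SVP in the gas phase.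

Does that count as early or late? Early or late is judged here by the bond orders: on average the two forming bonds have come 39% of their way at the transition state (early under 40%, late over 60%), which makes it early; the place on the way, in per cent of the stretch, is a second measure. Which of the two new bonds has come further at that point? At the transition state, O4-C5 is less advanced than N8-C1.

And do N8-C1 and O4-C5 change together or one after the other? Along the path N8-C1 changes before O4-C5. N8-C1 is half changed at 44% of the stretch of the path in which the bonds change, and O4-C5 is half changed at 60% of that stretch. The path runs in one stage.

Now the same two pairs again, O4 with C5 and N8 with C1. At 98% of the stretch of the path in which the bonds change, the electronic energy at B3LYP-D3(BJ)/def2-SVP in the gas phase is 1.9 kcal/mol below the complex of the two partners, with O4-C5 at 1.52 Å (bond order 0.88), N8-C1 at 1.50 Å (0.95). The path goes on beyond the point at 98% of that stretch: the energy there is still 3.8 kcal/mol above the minimum at the product end of the path. The step comes with a reaction energy that comes to -5.7 kcal/mol between the minima at the two ends of the path, in electronic energy at B3LYP-D3(BJ)/def2-SVP in the gas phase.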